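`CO[c:9]1[cH:3][cH:2]o[cH:4]1.C[N:8]=[O:7]>>CO[C:9]1=[CH:3][C@H:2]2O[C@@H:4]1[O:7][N:8]2C`

`Br[c:9]1[cH:3][cH:2]o[cH:4]1.C[N:8]=[O:7]>>C[N:8]1[C@@H:2]2O[C@@H:4]([C:9](Br)=[CH:3]2)[O:7]1`

As drawn, from left to right, either reaction is a hetero-Diels-Alder reaction of a diene with a heterodienophile.

What stays the same in the methoxy member and the bromo member is the partner and the set of reacting atoms: nitrosomethane, with its methyl group on N8 and a double bond between N8 and O7, meets a furan ring at C2 and C4, the two carbons bonded to the ring oxygen. In both members two bonds form, C2-N8 and C4-O7, and no bond is drawn as breaking. N8-O7 drops to a single bond, C2-C3 and C9-C4 each drop to a single bond, and C3-C9 rises to a double bond. The one group that is changed stands on C9: a methoxy group, attached through its oxygen, in the methoxy member, and a bromine atom in the bromo member. C9 takes part in neither new bond. It lies between C3 and C4, directly next to C4, which forms C4-O7, and two bonds away from C2, which forms C2-N8. Each product is a bridged bicycle. A new six-membered ring of C2, C3, C9, C4, O7 and N8 closes, and the former furan oxygen forms a bridge between C2 and C4. The varied group remains on C9, now an alkene carbon.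

Every barrier below is an electronic energy in the gas phase; which barrier is the lower is said only for gaps over 1.0 kcal/mol; both levels are asked on one set of geometries, optimised at B3LYP-D3(BJ)/def2-SVP; the two barriers have one kind of zero: the separated molecules.

The methoxy member's barrier stands at 12.0 kcal/mol and the bromo member's at 16.0 kcal/mol at B3LYP-D3(BJ)/def2-SVP: the two lie 4.0 kcal/mol apart, and the methoxy member has the lower barrier.

At ωB97M-V/def2-TZVP the calculation gives 18.7 kcal/mol for the methoxy member and 22.4 kcal/mol for the bromo member; between the two lies a gap of 3.7 kcal/mol, the methoxy member being the lower.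

With the change of level the methoxy member's barrier moves by +6.7 kcal/mol and the bromo member's by +6.4 kcal/mol; the bromo member's barrier less the methoxy member's makes a gap of +4.0 kcal/mol before the change and of +3.7 kcal/mol after, a move of 0.3 kcal/mol.

Among 509 counted pairs that 516 reactions of the class form, the same change of level moves a barrier by 5.1 kcal/mol in the median and a pair's gap by 0.5 kcal/mol, sizes without sign; eight of ten gaps move by 0.9 kcal/mol or less; the order that is called at B3LYP-D3(BJ)/def2-SVP, in 357 pairs, stands at ωB97M-V/def2-TZVP in 331, is turned round in 1 and is too close to call in 25; the count holds this pair too.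

Where a further pair of the class comes in, the estimate of the gap at ωB97M-V/def2-TZVP is the gap at B3LYP-D3(BJ)/def2-SVP, to within 0.9 kcal/mol in eight cases of ten; the barriers themselves move at least twice as far: 5.1 kcal/mol in the median against 0.5 kcal/mol; these numbers leave aside how near either level comes to the truth.

Worked on this pair: a move of 0.3 kcal/mol, within the 0.9 kcal/mol that eight of ten keep; the methoxy member has the lower barrier at B3LYP-D3(BJ)/def2-SVP and at ωB97M-V/def2-TZVP alike: the order holds.

How often such an estimate holds was counted on some computed cases of the class; for further cases it may hold less often.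

Each member's transition state is the exo one; the endo paths are not compared here.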